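`C[C:6]1=[C:8](c2cccc(C(F)(F)F)c2)[CH2:5][O:2][S@:9](=O)[CH2:7]1`

Notes to self, starting from the drawing. C6 carries a methyl group, and C8 carries a phenyl ring with a trifluoromethyl group in the meta position. The C6-C8 bond is the ring double bond. C5 is a methylene on C8 and is bonded to O2. C7 is a methylene on C6 and is bonded to S9, and S9 also bears the oxygen outside the ring. The ring as drawn has six atoms.

The step: `C[C:6]1=[C:8](c2cccc(C(F)(F)F)c2)[CH2:5][O:2][S@:9](=O)[CH2:7]1>>C[C:6]([C:8](c1cccc(C(F)(F)F)c1)=[CH2:5])=[CH2:7].O=[S:9]=[O:2]`.

The step drawn here, read from left to right, is a retro-hetero-Diels-Alder loss of sulfur dioxide from a sultine to a diene.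

From the drawing, C7-S9 and C5-O2 break, C6-C8 drops to a single bond, and C7-C6, C8-C5 and O2-S9 each rise to a double bond. At the transition state the reacting atoms form a ring of six atoms, on an exo path.

The forecaster reasoned that the methyl and aryl groups on the inner diene carbons would help the growing conjugated system. It thought the trifluoromethyl group too remote to change much. The forecaster judged the carbon-oxygen bond polar and the carbon-sulfur bond weak. It reasoned that sulfur dioxide could leave through a cyclic array of six electrons with a good leaving oxygen. For the two sides, the forecaster reasoned that two ring bonds would be traded for one new pi bond, a conjugated diene and a free sulfur dioxide molecule. It expected the methyl and aryl groups to twist the diene and cost it conjugation, which should leave the products above the reactant in electronic energy.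

What follows is electronic energy at ωB97M-V/def2-TZVP on geometries from B3LYP-D3(BJ)/def2-SVP in the gas phase wherever nothing else is named, with each barrier counted from the reactant at its lowest located minimum.

For this saddle point the calculation gives a 26.5 kcal/mol barrier in electronic energy above the reactant at its lowest located minimum at ωB97M-V/def2-TZVP//B3LYP-D3(BJ)/def2-SVP in the gas phase.

As for the height of this climb, the blind forecast of 23.0 kcal/mol for the barrier in electronic energy above the reactant at its lowest located minimum at ωB97M-V/def2-TZVP//B3LYP-D3(BJ)/def2-SVP in the gas phase came out 3.5 kcal/mol too low.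

Zero-point energy comes in next and leaves a 24.7 kcal/mol barrier in electronic energy with zero-point energy above the reactant at its lowest located minimum at ωB97M-V/def2-TZVP//B3LYP-D3(BJ)/def2-SVP in the gas phase.

The enthalpy of activation is the heat content of the saddle point minus that of the reactant, with zero-point and thermal energy added to the electronic energy of each.

That count comes to a 24.8 kcal/mol barrier in enthalpy above the reactant at its lowest located minimum at ωB97M-V/def2-TZVP//B3LYP-D3(BJ)/def2-SVP in the gas phase.

Harmonic free energy arrives at a 24.8 kcal/mol barrier in free energy (harmonic, 1 atm) above the reactant at its lowest located minimum at ωB97M-V/def2-TZVP//B3LYP-D3(BJ)/def2-SVP in the gas phase.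

Moving the standard state gives me a 24.8 kcal/mol barrier in free energy (harmonic, 1 M) above the reactant at its lowest located minimum at ωB97M-V/def2-TZVP//B3LYP-D3(BJ)/def2-SVP in the gas phase.

Grimme's treatment of the low modes yields a 24.6 kcal/mol barrier in free energy (low modes after Grimme, 1 atm) above the reactant at its lowest located minimum at ωB97M-V/def2-TZVP//B3LYP-D3(BJ)/def2-SVP in the gas phase.

Its standard-state partner is a 24.6 kcal/mol barrier in free energy (low modes after Grimme, 1 M) above the reactant at its lowest located minimum at ωB97M-V/def2-TZVP//B3LYP-D3(BJ)/def2-SVP in the gas phase.

The other starting point is the minimum at the reactant end of the path, which carries a 24.7 kcal/mol barrier in electronic energy above the minimum at the reactant end of the path at ωB97M-V/def2-TZVP//B3LYP-D3(BJ)/def2-SVP in the gas phase.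

Now to where the step leads.

The path ends with a reaction energy in electronic energy between the minima at the two ends of the path at ωB97M-V/def2-TZVP//B3LYP-D3(BJ)/def2-SVP in the gas phase that comes to 3.9 kcal/mol.

The geometry method has a reaction energy in electronic energy between the minima at the two ends of the path at B3LYP-D3(BJ)/def2-SVP in the gas phase that comes to 6.7 kcal/mol.

Separation brings a reaction energy in electronic energy between the separate, relaxed molecules of the two sides at ωB97M-V/def2-TZVP//B3LYP-D3(BJ)/def2-SVP in the gas phase that comes to 10.0 kcal/mol.

The blind forecast of 7.0 kcal/mol for the reaction energy in electronic energy between the separate, relaxed molecules of the two sides at ωB97M-V/def2-TZVP//B3LYP-D3(BJ)/def2-SVP in the gas phase came out 3.0 kcal/mol too low.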